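The bonds to make and break can be read from the drawing, `CC(C)C[C:8]1=[CH:4][C@H:7]([SiH3:1])[CH:3]=[CH:9]1>>CC(C)C[C:8]1=[CH:9][C@@H:3]([SiH3:1])[CH:7]=[CH:4]1`: Si1-C3 forms and Si1-C7 breaks. The ring has five members. C8 carries the isobutyl group on both sides of the arrow. Around the ring, C7-C4 rises to a double bond and C9-C8 rises to a double bond, while C3-C9 drops to a single bond and C8-C4 drops to a single bond.

The step drawn here, read from left to right, is a [1,5]-sigmatropic shift of a silyl group around a cyclopentadiene ring. The two sides of this step are mirror images of one molecule, which a drawing without stereo marks does not show: the step is degenerate.

Before I plan around a step like this, I want one figure for its height, yet one saddle point can be quoted in several ways. How high is it in bare electronic energy? Where does it stand in enthalpy and in free energy? What do other methods give on the same geometries? What does a solvent model do to the figure?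

The setting, unless another is named: electronic energy, ωB97M-V/def2-TZVP//B3LYP-D3(BJ)/def2-SVP, the gas phase, with a barrier measured from the reactant at its lowest located minimum. The bare electronic figure is the place to start: the calculation gives a barrier that comes to 13.9 kcal/mol in electronic energy above the reactant at its lowest located minimum at ωB97M-V/def2-TZVP//B3LYP-D3(BJ)/def2-SVP in the gas phase. Zero-point energy is the next correction, and with it the step has a barrier that comes to 13.6 kcal/mol in electronic energy with zero-point energy above the reactant at its lowest located minimum at ωB97M-V/def2-TZVP//B3LYP-D3(BJ)/def2-SVP in the gas phase. The enthalpy of activation is the enthalpy difference between the saddle point and the reactant, which takes in zero-point and thermal motion along with the electronic energy. The step carries a barrier that comes to 13.2 kcal/mol in enthalpy above the reactant at its lowest located minimum at ωB97M-V/def2-TZVP//B3LYP-D3(BJ)/def2-SVP in the gas phase. Moving on to free energy, the harmonic treatment gives a barrier that comes to 13.8 kcal/mol in free energy (harmonic, 1 atm) above the reactant at its lowest located minimum at ωB97M-V/def2-TZVP//B3LYP-D3(BJ)/def2-SVP in the gas phase. Handling the low modes differently brings a barrier that comes to 14.0 kcal/mol in free energy (low modes after Grimme, 1 atm) above the reactant at its lowest located minimum at ωB97M-V/def2-TZVP//B3LYP-D3(BJ)/def2-SVP in the gas phase. The last switch is the standard state. With the harmonic treatment it yields a barrier that comes to 13.8 kcal/mol in free energy (harmonic, 1 M) above the reactant at its lowest located minimum at ωB97M-V/def2-TZVP//B3LYP-D3(BJ)/def2-SVP in the gas phase. With the low-mode treatment it yields a barrier that comes to 14.0 kcal/mol in free energy (low modes after Grimme, 1 M) above the reactant at its lowest located minimum at ωB97M-V/def2-TZVP//B3LYP-D3(BJ)/def2-SVP in the gas phase.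

Now I hold the geometries fixed and change the method. On the geometries optimised at B3LYP-D3(BJ)/def2-SVP, the saddle point's and those of the minima on both sides, the barrier in electronic energy above the reactant at its lowest located minimum in the gas phase comes to 15.4 kcal/mol at B3LYP-D3(BJ)/def2-SVP, 15.4 kcal/mol at B3LYP-D3(BJ)/6-31G(d), 13.6 kcal/mol at M06-2X/6-311+G(d,p) and 13.9 kcal/mol at ωB97M-V/def2-TZVP. Each result can be set against the geometry's own method. With the functional kept and the basis set swapped, going from B3LYP-D3(BJ)/def2-SVP to B3LYP-D3(BJ)/6-31G(d)//B3LYP-D3(BJ)/def2-SVP, in electronic energy in the gas phase, moves the barrier, counted from the reactant at its lowest located minimum, by 0.0 kcal/mol: the two values count as about the same. With both functional and basis set swapped, going from B3LYP-D3(BJ)/def2-SVP to M06-2X/6-311+G(d,p)//B3LYP-D3(BJ)/def2-SVP, in electronic energy in the gas phase, lowers the barrier, counted from the reactant at its lowest located minimum, by 1.8 kcal/mol.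

Last comes the medium, again at the geometry's own method, with two continuum models for each of two solvents. Starting with the first solvent, going from the gas phase to a conductor-like polarizable continuum model of acetonitrile at B3LYP-D3(BJ)/def2-SVP, in electronic energy, moves the barrier, counted from the reactant at its lowest located minimum, by 0.2 kcal/mol: the two values count as about the same, and going from the gas phase to the SMD (solvation model based on density) continuum model of acetonitrile at B3LYP-D3(BJ)/def2-SVP, in electronic energy, moves the barrier, counted from the reactant at its lowest located minimum, by 0.2 kcal/mol: the two values count as about the same. Turning to the second solvent, going from the gas phase to a conductor-like polarizable continuum model of toluene at B3LYP-D3(BJ)/def2-SVP, in electronic energy, moves the barrier, counted from the reactant at its lowest located minimum, by 0.1 kcal/mol: the two values count as about the same, and going from the gas phase to the SMD (solvation model based on density) continuum model of toluene at B3LYP-D3(BJ)/def2-SVP, in electronic energy, moves the barrier, counted from the reactant at its lowest located minimum, by 0.0 kcal/mol: the two values count as about the same.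

That leaves where the step leads. The step gives a reaction energy that comes to -0.6 kcal/mol in electronic energy between the minima at the two ends of the path at B3LYP-D3(BJ)/def2-SVP in the gas phase. The path ends on a reaction energy that comes to -0.7 kcal/mol in electronic energy between the minima at the two ends of the path at ωB97M-V/def2-TZVP//B3LYP-D3(BJ)/def2-SVP in the gas phase.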